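`Cl[C:7][CH2:3]C1CCC1`

Look at the left-hand side with me, and begin with the atoms around the reacting centres. C7 has two neighbours as drawn, a chlorine atom and C3, and there is no hydrogen on it. Next door, C3 has four neighbours: C7, a cyclobutyl ring, a hydrogen that stays put, and the hydrogen named H3. Here is the reaction in full: `Cl[C:7][CH2:3]C1CCC1>>Cl/[CH:7]=[CH:3]\C1CCC1`.

Now read the right-hand side. C7 has chlorine, the former H3 and C3 around it, and C3 keeps the ring. The chlorine stays on C7 on both sides of the arrow, and the four-membered ring stays on C3. So H3 is the one atom that changes its place. As drawn, from left to right, this step is a 1,2-shift of hydrogen in a singlet carbene.

Read the drawing bond by bond: H3-C3 breaks, H3-C7 forms, and C3-C7 rises to a double bond. That much you have from the structures. What remains open is what only the calculation can tell you: the height of the climb, the place of its top, and the state of the bonds up there.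

Now two conventions for the walk along the path. Throughout, what follows is electronic energy at B3LYP-D3(BJ)/def2-SVP in the gas phase wherever nothing else is named, with each barrier counted from the minimum at the reactant end of the path. Likewise, bond orders are Wiberg bond orders in the IAO basis and charges are IAO charges.

Put your eye on H3 and on its two partners, C7 and C3. At 1% of the stretch of the path in which the bonds change the electronic energy at B3LYP-D3(BJ)/def2-SVP in the gas phase is 1.1 kcal/mol above the minimum at the reactant end of the path, with H3-C7 at 1.87 Å (bond order 0.09), H3-C3 at 1.13 Å (0.83).

Now walk on to the top of the climb. Where does the transition state lie? The transition state lies at 49% of the stretch of the path in which the bonds change. How high does the climb go? The calculation finds a barrier in electronic energy above the minimum at the reactant end of the path at B3LYP-D3(BJ)/def2-SVP in the gas phase that comes to 8.6 kcal/mol, and beside it stands a barrier in electronic energy above the minimum at the reactant end of the path at ωB97M-V/def2-TZVP//B3LYP-D3(BJ)/def2-SVP in the gas phase that comes to 8.0 kcal/mol. How far have H3-C7 and H3-C3 changed at that point? The two forming and breaking bonds have made 43% of their change in bond order at the transition state, on average: by that measure (under 40% early, over 60% late) it is central; where it lies on the way, in per cent of the stretch, is another measure. On the profile as a whole, the path has a single stage.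

Now go past the saddle point and look once more at H3, between C7 and C3. At 76% of the stretch of the path in which the bonds change the electronic energy at B3LYP-D3(BJ)/def2-SVP in the gas phase is 1.4 kcal/mol below the minimum at the reactant end of the path, with H3-C7 at 1.19 Å (bond order 0.75), H3-C3 at 1.54 Å (0.18). Note that the point at 76% of that stretch is not the path's end: its energy stands 60.5 kcal/mol above the minimum at the product end of the path. The step comes with a reaction energy of -61.9 kcal/mol in electronic energy between the minima at the two ends of the path at B3LYP-D3(BJ)/def2-SVP in the gas phase.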